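In this case the forecaster could see the structures at both ends of the step and the bonds that change. It could see no number of the calculation: no energy, no length, no bond order and no charge. The reaction as drawn is `CC/[C:8](=[N:6]\c1ccco1)[N:7](C)[C:1](C)=O>>CC/[C:8]([N:6](c1ccco1)[C:1](C)=O)=[N:7]\C`. The step drawn here, read from left to right, is a 1,3-shift of an acyl group between the two nitrogens of an amidine.

On the left, the acetyl carbon C1 is bonded to N7, which also carries a methyl group and is joined to C8. C8 bears an ethyl group and a double bond to N6, and N6 carries the furan ring. On the right, the acetyl group stands on N6, which still carries the furan ring, and the methyl-bearing N7 is doubly bonded to C8. C1-N7 breaks and C1-N6 forms. As drawn, N7-C8 rises to a double bond and C8-N6 drops to a single bond. The furan ring and the ethyl group take no part in the bonds that change.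

The forecaster pictured one bridging structure in which C1 would be roughly tetrahedral. The forecaster thought the amidine core would be delocalized over both nitrogens at that point. The forecaster reasoned that the furan ring would weaken N6 as a nucleophile. The forecaster argued that the methyl group would make N7 a poorer leaving nitrogen than an aryl nitrogen. Placing the acetyl group on the less basic nitrogen should leave the step close to thermoneutral or slightly uphill. That balance was thought to put the transition state near the middle of the path. Loss of amide conjugation in the partly broken C1-N7 bond should also push the barrier up. The forecaster expected C1-N6 to be somewhat longer than C1-N7 at the transition state. Both would be stretched beyond an ordinary carbon-nitrogen single bond.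

The calculation locates a saddle point between the two ends, with a single imaginary frequency of 291i cm-1. C1-N7 makes up 65% of the stretching of the two forming and breaking bonds in the imaginary mode.

The height of this saddle point is the first question. Unless something else is named, an energy here is an electronic energy at ωB97M-V/def2-TZVP on geometries from B3LYP-D3(BJ)/def2-SVP in the gas phase and a barrier is counted from the minimum at the reactant end of the path. Keeping the structures of the saddle point and of the minima on both sides as B3LYP-D3(BJ)/def2-SVP gave them, the barrier in electronic energy above the minimum at the reactant end of the path in the gas phase is 31.4 kcal/mol at B3LYP-D3(BJ)/def2-SVP, 30.6 kcal/mol at B3LYP-D3(BJ)/def2-TZVP, 30.1 kcal/mol at PBE0-D3(BJ)/def2-SVP, 30.4 kcal/mol at ωB97X-D/6-311+G(d,p) and 30.4 kcal/mol at ωB97M-V/def2-TZVP. The blind forecast of 31.0 kcal/mol for the barrier in electronic energy above the minimum at the reactant end of the path at ωB97M-V/def2-TZVP//B3LYP-D3(BJ)/def2-SVP in the gas phase turned out 0.6 kcal/mol too high, which counts as a hit.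

Geometry comes next, taken one bond at a time. The bond that breaks starts from C1-N7 at 1.41 Å at the reactant end of the path, and the optimised saddle point has C1-N7 at 1.82 Å at the transition state. On this distance, the forecast of 1.80 Å for C1-N7 turned out 0.02 Å too short, which counts as a hit. The bond that forms ends with C1-N6 at 1.41 Å at the product end of the path, and the saddle point has C1-N6 at 1.73 Å at the transition state. The forecast of 1.95 Å for C1-N6 turned out 0.22 Å too long.

Bond orders and charges describe the same structure from another side. Bond orders are Wiberg bond orders in the IAO basis and charges are IAO charges, at B3LYP-D3(BJ)/def2-SVP. The two bonds to the carbon in transit stand with a C1-N6 bond order of 0.57 at the transition state and a C1-N7 bond order of 0.48. Within the amidine core, the computed structure has an N7-C8 bond order of 1.53 and a C8-N6 bond order of 1.28. The carbon in transit appears as C1 with a charge of 0.43 e at the reactant end of the path and C1 with a charge of 0.46 e at the transition state. The nitrogen that gives it up appears as N7 with a charge of -0.17 e at the reactant end of the path and N7 with a charge of -0.24 e at the transition state. The nitrogen that receives it appears as N6 with a charge of -0.31 e at the reactant end of the path and N6 with a charge of -0.25 e at the transition state.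

How far along the path does this structure stand? C1-N6 stands at 53% of its change in bond order, and C1-N7 stands at 57% of its change in bond order. At the transition state, C1-N7 and C1-N6 are about equally far along. On average the two forming and breaking bonds stand at 55% of their change in bond order at the transition state. As to its place on the path, the blind forecast that the transition state would be central holds: this is a central transition state.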